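In `c1cc([C@@H:4]([O:7][CH:6]=[CH2:9])[CH:5]=[CH2:1])ccn1>>c1cc(/[CH:4]=[CH:5]/[CH2:1][CH2:9][CH:6]=[O:7])ccn1`, C9-C1 has to be made and O7-C4 has to be broken: what happens at the other reacting atoms, and what barrier does the step have?

As drawn, from left to right, this step is a Claisen-type [3,3]-sigmatropic rearrangement of an allyl vinyl or allyl aryl ether, sulfide or amine.

Take the reactant piece by piece. It is an ether, with O7 joining two carbon chains. On one side of O7 stands C6, which carries one hydrogen and a double bond to the methylene end C9, and these two carbons form the vinyl group. On the other side stands C4, a stereocentre bearing one hydrogen, a pyridine ring and C5. The pyridine ring is joined to C4 through the ring carbon opposite the ring nitrogen, and none of its bonds is among those that change. C5 carries one hydrogen and a double bond to the methylene end C1, and C4, C5 and C1 form the allyl part. Read along the chain, the reacting atoms run C1, C5, C4, O7, C6, C9, and the two ends of that chain are the carbons that meet.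

C9-C1 forms, a new carbon-carbon bond between those two ends, and O7-C4 breaks, the carbon-oxygen bond at the stereocentre. Four bonds change order in the same step: C6-O7 rises to a double bond, C4-C5 rises to a double bond, C9-C6 drops to a single bond and C5-C1 drops to a single bond.

The product is an open chain. C6 now bears a hydrogen and a double bond to O7, an aldehyde, while C4 bears the pyridine ring, a hydrogen and a double bond to C5, drawn trans, and is a stereocentre no more.

The geometries come from B3LYP-D3(BJ)/def2-SVP; the barriers, electronic energies in the gas phase, count from the reactant at its lowest located minimum. This step's barrier is 24.9 kcal/mol at B3LYP-D3(BJ)/def2-SVP and 22.6 kcal/mol at B3LYP-D3(BJ)/def2-TZVP: it moves by -2.3 kcal/mol. Its class, 2,091 steps computed alike, has a median of -1.3 kcal/mol for that change, with eight of ten from -2.2 kcal/mol to -0.1 kcal/mol: this step lies under the lower end of that span. For a next step of this class computed alike: add the class's median to the barrier at B3LYP-D3(BJ)/def2-SVP and allow for 1.2 kcal/mol: so near the sum came to the barrier at B3LYP-D3(BJ)/def2-TZVP in eight of ten or more of these steps. Held against this step: the sum, 23.6 kcal/mol, lies 1.0 kcal/mol from the barrier at B3LYP-D3(BJ)/def2-TZVP, 22.6 kcal/mol: inside the allowance.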